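What happens to the bonds in `O[C:7](=[O:9])[CH2:2][CH3:4].C[OH:8]>>C[O:8][CH2:2][C:7](O)([OH:9])[CH3:4]`?

The bonds to make are C7-C4, C2-O8 and O9-H8, the bonds to break are C2-C4 and O8-H8, and C7-O9 drops to a single bond. A carbon-carbon bond forms, a carbon-oxygen bond forms, a hydrogen-oxygen bond forms, a carbon-carbon bond breaks, a hydrogen-oxygen bond breaks and a carbon-oxygen double bond becomes a single bond: this pattern the step shares with the other members of its class, steps that start from two molecules, all from a public data set, all recomputed alike. For the class it counts which bonds change and which of them share an atom, nothing else in the molecules; no member has more than 10 non-hydrogen atoms.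

One molecule is propanoic acid: the carboxyl carbon C7 carries a hydroxyl group and the doubly bonded oxygen O9, and it is joined to the methylene carbon C2, which in turn carries the methyl carbon C4. The other molecule is methanol, whose oxygen O8 carries a methyl group and the hydrogen H8. Neither reactant holds a ring as drawn, and none of the atoms carries a formal charge. The atoms C7, C4, C2, O8, H8 and O9 form a ring of six atoms at the saddle point. In the product C7 bears two hydroxyl groups, one of them new from O9 and H8, along with the methyl group C4 and the carbon C2, and C2 bears a methoxy group through O8 beside its two hydrogens.

Counted from the separated molecules: electronic energies, gas phase, geometries from B3LYP-D3(BJ)/def2-SVP throughout. From M06-2X/def2-TZVP to ωB97M-V/def2-TZVP this step's barrier goes from 84.4 kcal/mol to 83.6 kcal/mol: by -0.8 kcal/mol. Eight of ten of the 33 steps of its class computed alike show a move between -0.8 kcal/mol and +0.6 kcal/mol, with a median of -0.2 kcal/mol: this step lies at the lower edge of that span. A small median move, -0.2 kcal/mol: the allowance is what to mind; for a next step computed alike expect the barrier at ωB97M-V/def2-TZVP within 0.8 kcal/mol of its barrier at M06-2X/def2-TZVP plus the class's median: eight of ten or more of the counted steps lay inside. Left as it stands, this step's 84.4 kcal/mol at M06-2X/def2-TZVP lies 0.8 kcal/mol from its barrier at ωB97M-V/def2-TZVP; adding the median gives 84.2 kcal/mol and leaves 0.6 kcal/mol: within the allowance. The 33 steps counted include this step.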